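On seeing `C[C@@:6]12[C@@H](C(F)(F)C(F)(F)F)C[C@@H:8]([CH:4]=[N:7]1)[N:1]=[N:5]2>>C[C:6]1=[N:7][CH:4]=[CH:8]C[C@@H]1C(F)(F)C(F)(F)F.[N:1]#[N:5]` the forecaster thought of the driving force. A very stable small molecule would leave the ring, and the forecaster reasoned that the driving force would be large. As drawn, from left to right, this step is a retro-Diels-Alder loss of dinitrogen from the bicyclic adduct of an azine and an alkene.

The drawing fixes what has to change. C6 carries a methyl group and is bonded to N7, C8 is bonded to C4, and C4 and N7 share a double bond in the six-membered ring. The pentafluoroethyl group stands on the ring carbon next to C6. The bridge of N5 and N1 is held by two bonds, and C6-N5 and N1-C8 break in this step. C6-N7 rises to a double bond, C8-C4 rises to a double bond, N5-N1 rises to a triple bond, and C4-N7 drops to a single bond.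

The forecaster reasoned that the barrier would depend mainly on how much bonding was lost before the new pi system took over. It thought that the double bond already present in the ring would help, by giving the departing bridge something to conjugate with. The pentafluoroethyl group was thought to raise the barrier only marginally, through its inductive pull. Both bridgehead carbons should be well prepared for the loss of their bonds to nitrogen. C6 should gain from its methyl group and from the developing double bond to N7. C8 should gain from its neighbour C4 and the double bond to N7 beyond it. The forecaster expected C6-N5 to stretch further than N1-C8 because C6 was the more substituted and better stabilised centre. It judged that the two stretched bonds would place the transition state near the middle of the path.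

For the energies, the level is ωB97M-V/def2-TZVP//B3LYP-D3(BJ)/def2-SVP in the gas phase and the energies are given in enthalpy, unless something else is named; a barrier is counted from the reactant at its lowest located minimum. The overall change comes with a reaction energy in enthalpy between the separate, relaxed molecules of the two sides at ωB97M-V/def2-TZVP//B3LYP-D3(BJ)/def2-SVP in the gas phase that comes to -38.1 kcal/mol. Between the two sides, the calculation locates a barrier of 7.9 kcal/mol in enthalpy above the reactant at its lowest located minimum at ωB97M-V/def2-TZVP//B3LYP-D3(BJ)/def2-SVP in the gas phase. The blind forecast of 29.0 kcal/mol for the barrier in enthalpy above the reactant at its lowest located minimum at ωB97M-V/def2-TZVP//B3LYP-D3(BJ)/def2-SVP in the gas phase lies 21.1 kcal/mol over the calculated value.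

The geometry comes next, starting at the methyl-bearing bridgehead. The optimised structures have C6-N5 measuring 1.53 Å at the reactant end of the path and C6-N5 measuring 1.83 Å at the transition state. The forecast of 2.18 Å for C6-N5 is 0.35 Å longer than the calculated value. At the opposite bridgehead, the structures have N1-C8 measuring 1.51 Å at the reactant end of the path and N1-C8 measuring 1.81 Å at the transition state. The forecast of 2.02 Å for N1-C8 is 0.21 Å longer than the calculated value. C6-N5 at the transition state, 1.83 Å, and N1-C8, 1.81 Å, are about the same.

How far have the bonds come at that point? Bond orders are Wiberg bond orders in the IAO basis and charges are IAO charges, at B3LYP-D3(BJ)/def2-SVP. The bond order of C6-N5 at the transition state, 0.56, and that of N1-C8, 0.59, are about the same. Elsewhere in the ring and bridge, the computed structure carries a bond order of 1.25 for C6-N7 at the transition state and a bond order of 1.23 for C8-C4, alongside a bond order of 1.59 for C4-N7 and a bond order of 2.32 for N5-N1. Along the path the bonds change in one stage, and along the path C6-N5 and N1-C8 change together. The computed structure has a synchronicity of 0.98 at the transition state. C6-N5 has made 38% of its change in bond order at the transition state, and N1-C8 has made 36% of its change in bond order. The two breaking bonds have made 37% of their change in bond order on average. As to the look of the transition state, the blind forecast that the transition state would be central does not hold: the transition state is early.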